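`[CH:3]#[N+:6][O-:8].CCOC(=O)[C:1]#[CH:7]`

Five atoms make up the ring in which the bonds change: C3, N6 and O8 on the one side, C1 and C7 on the other. The reaction as drawn is `[CH:3]#[N+:6][O-:8].CCOC(=O)[C:1]#[CH:7]>>CCOC(=O)[c:1]1[cH:3][n:6][o:8][cH:7]1`. The step drawn here, read from left to right, is a 1,3-dipolar cycloaddition of a nitrile oxide to an alkyne.

Take `[CH:3]#[N+:6][O-:8]`, a chain of three heavy atoms. C3 carries one hydrogen and is triple-bonded to N6, N6 carries a formal positive charge, and O8, bonded to N6, carries a formal negative charge. The other partner, `[CH:7]#[C:1]C(=O)OCC`, has a carbon-carbon triple bond between C1 and C7. C7 carries one hydrogen, and C1 carries the ester group, which stands unchanged on both sides of the drawing.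

Reading the two sides against each other, two bonds must form: C3-C1 and O8-C7. C3 becomes joined to C1 and O8 to C7, so a five-membered ring closes, with N6 between C3 and O8. In `CCOC(=O)[c:1]1[cH:3][n:6][o:8][cH:7]1` the ester group stands on C1, next to C3, and the hydrogen-bearing C7 stands next to O8.

For the numbers that come, by bond order is meant the Wiberg bond order in the IAO basis, by charge the IAO charge. For the energies, unless something else is named, barriers are counted from the complex of the two partners and given in electronic energy, in the gas phase, at B3LYP-D3(BJ)/def2-SVP. Along the path the bonds change in one stage.

Where on the path does the transition state lie? The transition state is reached at 24% of the stretch of the path in which the bonds change.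

How far, in bond order, have the forming bonds moved at the transition state? The two forming bonds have made 19% of their change in bond order at the transition state, on average: by that measure (under 40% early, over 60% late) it is early; where it lies on the way, in per cent of the stretch, is another measure.

How high does the transition state stand? The calculation gives a barrier of 15.1 kcal/mol above the complex of the two partners, in electronic energy at B3LYP-D3(BJ)/def2-SVP in the gas phase. Beside it stands a barrier of 16.9 kcal/mol above the complex of the two partners, in electronic energy at ωB97M-V/def2-TZVP//B3LYP-D3(BJ)/def2-SVP in the gas phase.

How far apart do C3 and C1 stand on this part of the path, and O8 and C7? 25% into the stretch of the path in which the bonds change, the electronic energy at B3LYP-D3(BJ)/def2-SVP in the gas phase stands at 15.1 kcal/mol above the complex of the two partners; C3-C1 is 2.20 Å long (bond order 0.28), O8-C7 is 2.33 Å long (0.22).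

What lengths have C3-C1 and O8-C7 reached at the close of the stretch in which the bonds change? 100% into that stretch the energy stands at -69.2 kcal/mol; C3-C1 is 1.45 Å long (bond order 1.19), O8-C7 is 1.44 Å long (1.12). At 100% of that stretch the path is not yet at its end: the energy there lies 13.2 kcal/mol above the minimum at the product end of the path. The whole path has a reaction energy that comes to -82.4 kcal/mol between the minima at the two ends of the path, in electronic energy at B3LYP-D3(BJ)/def2-SVP in the gas phase.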